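`CC(C)O[C@H](C)[CH:7]=[O+:1][BH-:5](C)C`

The forecaster pictured the aldehyde oxygen O1 coordinated to boron B5 and the carbon C7 within reach of the hydride H5 still on boron. The step as drawn is `CC(C)O[C@H](C)[CH:7]=[O+:1][BH-:5](C)C>>CC(C)O[C@H](C)[CH2:7][O:1][B:5](C)C`. The step drawn here, read from left to right, is a hydride shift from boron to carbon in the Lewis adduct of a borane and a carbonyl compound.

What does the drawing itself say? On the left O1 is double-bonded to C7 and joined to B5, which holds H5 and two methyl groups. O1 carries a formal positive charge there and B5 a formal negative one. On the right neither atom has a formal charge. H5-C7 forms, B5-H5 breaks and C7-O1 drops to a single bond. The carbon next to C7 bears a methyl group and an isopropoxy group.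

How high should the barrier be? The forecaster reasoned that the two methyl groups would make the hydride more willing to leave. It reasoned that the alkoxy group would make C7 a better acceptor. The forecaster expected the cyclic arrangement of B5, O1, C7 and H5 to cost some energy, since the hydrogen would have to bridge boron and carbon at an angle that is not ideal. The forecaster reasoned that two strong sigma bonds would appear at the expense of a weak dative bond and a carbonyl pi bond, mistakenly leaving out the B5-H5 sigma bond that is also lost, and it concluded that the step should be strongly downhill. The forecaster judged that the preorganization of the adduct and this driving force would keep the barrier in check.

Where should the transition state lie? The forecaster reasoned that so downhill a step should have an early transition state. It expected B5-H5 to be stretched to a moderate degree, and it expected H5-C7 to remain long.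

What shape does the computed path have? The path has a single stage. Its saddle point carries a single imaginary frequency of 361i cm-1.

The height comes next, and the level is ωB97M-V/def2-TZVP//B3LYP-D3(BJ)/def2-SVP in the gas phase and the energies are given in electronic energy, unless something else is named; a barrier is counted from the minimum at the reactant end of the path. The step as a whole comes to a reaction energy of -46.1 kcal/mol in electronic energy between the minima at the two ends of the path at ωB97M-V/def2-TZVP//B3LYP-D3(BJ)/def2-SVP in the gas phase. The climb to the saddle point comes out as a barrier in electronic energy above the minimum at the reactant end of the path at ωB97M-V/def2-TZVP//B3LYP-D3(BJ)/def2-SVP in the gas phase that comes to 11.3 kcal/mol. The blind forecast of 11.0 kcal/mol for the barrier in electronic energy above the minimum at the reactant end of the path at ωB97M-V/def2-TZVP//B3LYP-D3(BJ)/def2-SVP in the gas phase was 0.3 kcal/mol too low, which counts as a hit.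

What of the bond being made? In the calculation it ends up as H5-C7 at 1.10 Å at the product end of the path. Next comes H5-C7 at 1.96 Å at the transition state. The forecast of 1.45 Å for H5-C7 was 0.51 Å too short.

And the bond being broken? The optimised structures give B5-H5 at 1.23 Å at the reactant end of the path. The saddle point then has B5-H5 at 1.26 Å at the transition state. The forecast of 1.38 Å for B5-H5 was 0.12 Å too long.

How far has each bond come in electronic terms? By bond order is meant the Wiberg bond order in the IAO basis, by charge the IAO charge, at B3LYP-D3(BJ)/def2-SVP. The computed structure has H5-C7 with a bond order of 0.10 at the transition state, alongside B5-H5 with a bond order of 0.80. The two other bonds of the cycle stand as C7-O1 with a bond order of 1.51 and B5-O1 with a bond order of 0.46.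

What do the charges on the atoms that part company say? The migrating atom carries -0.07 e on H5 at the reactant end of the path, then -0.03 e on H5 at the transition state. Its old partner carries 0.09 e on B5 at the reactant end of the path, then 0.16 e on B5 at the transition state.

What moves in the imaginary mode? H5-C7 makes up 98% of the stretching of the two forming and breaking bonds in the imaginary mode, and B5-H5 makes up 2% of the stretching of the two forming and breaking bonds in the imaginary mode.

Where, then, does the saddle point stand on the path? H5-C7 stands at 10% of its change in bond order at the transition state, and B5-H5 stands at 16% of its change in bond order. On average the two forming and breaking bonds stand at 13% of their change in bond order. The blind forecast that the transition state would be early holds: the saddle point is early.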